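Groups sit at both ends of the bond that is new in `C/[N:2]=[C:6](\C(F)(F)F)[CH-:5][N+:8]#[C:1]C1CCCC1>>C[n:2]1[c:6](C(F)(F)F)[cH:5][n:8][c:1]1C1CCCC1`: a methyl group on N2 and a cyclopentyl group on C1.

The step drawn here, read from left to right, is a ring closure of a C-imidoyl nitrile ylide to an imidazole.

What lies between those two atoms? In the reactant `C/[N:2]=[C:6](/[CH-:5][N+:8]#[C:1]C1CCCC1)C(F)(F)F` an open chain runs from N2 through C6, C5 and N8 to C1, and its two ends stand four bonds apart. N2 is an imine nitrogen, double-bonded to C6. C6 carries the trifluoromethyl group and is joined by a single bond to C5.

Where do the formal charges lie? C5 is a carbon with one hydrogen, and it holds the formal negative charge. N8 holds the formal positive charge. Its two neighbours are C5 and C1, and its bond to C1 is drawn triple. C1 has two neighbours as well: N8 and the cyclopentyl group.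

Which bonds change, with the product drawn in alternating single and double bonds? C1-N2 forms. C6-N2 drops to a single bond, and C5-C6 rises to a double bond. C1-N8, triple in the reactant, is drawn double in the product.

What is new in the product `C[n:2]1[c:6](C(F)(F)F)[cH:5][n:8][c:1]1C1CCCC1`? It has a five-membered ring, and the formal charges are gone. N2 now bears the methyl group and two ring bonds, and C1 bears the cyclopentyl group and two ring bonds.

Barriers from the reactant at its lowest located minimum, in electronic energy, in the gas phase, on geometries optimised at B3LYP-D3(BJ)/def2-SVP. Between B3LYP-D3(BJ)/def2-SVP and ωB97M-V/def2-TZVP this step's barrier moves by -1.1 kcal/mol: from 1.6 kcal/mol to 0.5 kcal/mol. Computed alike, 77 steps of its class show a median move of -0.5 kcal/mol; the middle eight tenths reach from -1.1 kcal/mol to +1.0 kcal/mol: this step lies at the lower edge of that span. A small median move, -0.5 kcal/mol: the allowance is what to mind; the class's median added to the barrier at B3LYP-D3(BJ)/def2-SVP estimates the barrier at ωB97M-V/def2-TZVP for a next step computed alike, 1.5 kcal/mol being the allowance: of the steps counted, eight of ten or more bear that out. Left as they are, this step's two barriers are 1.1 kcal/mol apart; the median puts the sum at 1.1 kcal/mol, a distance of 0.6 kcal/mol: within the allowance. This step is itself among the 77 steps counted.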